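`CC(C)[N:1]=[N+:7]=[N-:2].FC(F)(F)C[C:5]#[CH:6]>>CC(C)[n:1]1[n:7][n:2][cH:6][c:5]1CC(F)(F)F`

`CC(C)[N:1]=[N+:7]=[N-:2].c1coc(C[C:5]#[CH:6])n1>>CC(C)[n:1]1[n:7][n:2][cH:6][c:5]1Cc1ncco1`

Each of the two reactions drawn here, read from left to right, is a 1,3-dipolar cycloaddition of an azide to an alkyne.

Both reactions start from the same azide, isopropyl azide, in which N1 carries the isopropyl group, N7 is the middle nitrogen with a formal positive charge, and N2 is the end nitrogen with a formal negative charge. Both partners are alkynes with a triple bond between C5 and C6: C6 bears a hydrogen, and C5 bears a methylene carbon. In both reactions two bonds form, N1-C5 and N2-C6, and no bond breaks. N7-N2, drawn double in the azide, and C5-C6, drawn triple in the alkyne, end up as bonds of the new ring. The one change lies on the methylene carbon. In the trifluoromethyl member this carbon carries a trifluoromethyl group, a carbon with three fluorine atoms; in the oxazol-2-yl member it carries a five-membered ring of three carbon atoms, one oxygen and one nitrogen, joined through the carbon between oxygen and nitrogen. Either group stands one atom away from C5 and takes part in no bond that forms. Each product is a five-membered triazole ring of three nitrogen atoms and two carbon atoms, with the isopropyl group on N1, the hydrogen on C6 and the substituted methylene on C5.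

One set of geometries, from the gas phase, serves both media; two barriers that lie 1.0 kcal/mol or less apart count as too close to call; the numbers compared are electronic energies at B3LYP-D3(BJ)/def2-SVP; for either member a barrier is the height above the separated molecules. For the trifluoromethyl member the barrier in the gas phase is 13.3 kcal/mol, for the oxazol-2-yl member it is 10.3 kcal/mol: the two lie 3.0 kcal/mol apart, and the oxazol-2-yl member has the lower barrier. The trifluoromethyl member's barrier stands at 14.2 kcal/mol and the oxazol-2-yl member's at 11.8 kcal/mol in a conductor-like polarizable continuum model of toluene; the gap is 2.4 kcal/mol, and the lower barrier is the oxazol-2-yl member's. The barriers move by +0.9 kcal/mol for the trifluoromethyl member and by +1.5 kcal/mol for the oxazol-2-yl member between the gas phase and the conductor-like model of toluene; the oxazol-2-yl member's barrier less the trifluoromethyl member's makes a gap of -3.0 kcal/mol before the change and of -2.4 kcal/mol after, a move of 0.6 kcal/mol. With 420 pairs of 327 reactions of this class counted, the sizes of the moves have these medians: 1.2 kcal/mol for a barrier, 0.2 kcal/mol for a gap; for eight of ten gaps the move is 0.5 kcal/mol or less; among the 226 pairs with a called gap in the gas phase the order is the same in the conductor-like model of toluene for 201, the other way round for none and too close to call for 25; this pair is one of those counted. Turning to a further pair of the class, the gap in the conductor-like model of toluene is usually found within 0.5 kcal/mol of the gap in the gas phase; a barrier by itself moves by 1.2 kcal/mol in the median, at least twice as far as a gap (0.2 kcal/mol); the 0.5 kcal/mol comes from the spread of the gaps' moves and holds nothing of the error of the continuum model. With 0.6 kcal/mol, the move of this pair's gap lies beyond the 0.5 kcal/mol that eight of ten keep; and the order stands: the lower barrier is the oxazol-2-yl member's in the gas phase and in the conductor-like model of toluene.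

How often such an estimate holds was counted on some computed cases of the class; for further cases it may hold less often.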